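In `C=[C:1](C=O)[N+:4]#[C-:2]>>C=[C:1](C=O)[C:2]#[N:4]` one bond has to be made, C1-C2, and one has to be broken, C1-N4. What changes in this step is this: a carbon-carbon bond forms and a carbon-nitrogen bond breaks; the class of this step holds steps that start from one molecule, taken from a public data set and computed anew, that share one pattern of such changes with it. The class takes in which changing bonds share an atom and leaves out all else in a structure; in size the members go up to 10 non-hydrogen atoms. The reactant, `[C-:2]#[N+:4][C:1](=C)C=O`, is a single open-chain molecule of six non-hydrogen atoms. C1 is an alkene carbon: it carries a terminal methylene group through a double bond, a formyl group through a single bond, and N4 through a single bond. N4 is bonded to C1 and to C2 and to nothing else, and its link to C2 is drawn as a triple bond. As drawn, N4 carries a formal positive charge and C2 a formal negative charge, and C2 is the terminal atom of this isocyano group. C1 and C2 are unbonded in the reactant: they stand two bonds apart, with N4 between them. No hydrogen is attached to C1, C2 or N4. Both changing bonds share C1, which gives up N4 and takes up C2. The product, `C=[C:1]([C:2]#[N:4])C=O`, has C1-C2 as its new bond: C1 now bears C2 as the carbon of a cyano group, N4 is the terminal atom of that group, and the formal charges of C2 and N4 are gone. One level throughout, B3LYP-D3(BJ)/def2-SVP, gas phase, geometries and harmonic frequencies included; in this class one molecule passes through the saddle point; each barrier is taken from the minimum at the reactant end of the path. The zero-point energy is the vibrational energy left at absolute zero; the saddle point's share less the starting point's is added to the electronic barrier. This step's barrier is 42.0 kcal/mol in electronic energy and 40.3 kcal/mol with zero-point energy: a correction of -1.7 kcal/mol. 135 steps counted for the class: a median correction of -1.7 kcal/mol, four in five between -2.8 kcal/mol and -1.0 kcal/mol; this step's correction lies inside that range. Taking 1.7 kcal/mol off the electronic barrier of each of these steps gave the one with zero-point energy to within 1.1 kcal/mol in at least four cases in five: the margin to keep. Checked on this step itself: 40.3 kcal/mol from the rule, 40.3 kcal/mol from the calculation, a distance of 0.0 kcal/mol, inside the margin.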